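How high is the barrier for turning this amide about its central bond? Let us begin with the drawing, and the answer will come at the end of the walk.

Here is the molecule: `c1cc[c:6]([C:4](=[O:2])[N:1]([CH3:7])[c:3]2cc(c(F)c[cH:5]2)-c2oc3cccnc3n2)o1`. The step is a turn about the bond from carbon to nitrogen of an N-aryl amide. Atom N1 carries the methyl carbon C7, the carbonyl carbon C4 and C3, a carbon of a benzene ring. That ring also bears a fluorine atom and, beside it, a fused ring system of oxazole and pyridine. C4 holds O2 and C6, a carbon of a furan ring. The moving axis is C4-N1, with O2 and the furan ring on its carbon side and the methyl group and the benzene ring on its nitrogen side. The origin of energies and geometries is the neural network potential OrbMol v2.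

The drawing leaves several questions open. Which group stands on the side of O2 at each end of the motion? How long is C4-N1 along the way? Does N1 stay flat or form a pyramid? Do the furan ring and the benzene ring stay still while the amide turns?

Take the torsions first. In the starting form C7 stands on the side of O2, and in the final form C3 does. The torsion O2-C4-N1-C7 reads 112° at the top of the barrier, against about 0° in the starting form and about 170° in the final form. At the top of the barrier the dihedral angle O2-C4-N1-C3 comes to -102°; it is about -155° in the starting form and about -10° in the final form. At the top of the barrier both groups on N1 lean away from O2, one on each face of the carbonyl plane.

Now read the bonds around the carbonyl carbon. In the starting form C4-N1 is 1.37 Å, at the top of the barrier 1.43 Å, in the final form 1.37 Å. In the starting form C4-O2 is 1.22 Å, at the top of the barrier 1.20 Å, in the final form 1.22 Å. At the top of the barrier C4-C6 stands at 1.47 Å; it is 1.48 Å in the starting form and 1.48 Å in the final form.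

The nitrogen comes next. The angle sum at N1 is 356° in the starting form, about 350° at the top of the barrier and 360° in the final form.

The rings take part as well. A turn about C4-C6 comes with the motion, and the group joined through N1-C3 turns as well. The twist about N1-C3 (zero when flat) moves from about 75° through about 5° at the top of the barrier to about 50°. The potential was fitted to ωB97M-V with def2-TZVPD.

Now for the energies. Energies are gas-phase electronic energy, counted from the first minimum. The answer to the opening question is a barrier of 12.1 kcal/mol. The path was traced from one starting conformer. The second minimum sits 2.8 kcal/mol above the first. The same profile gives a barrier of 9.3 kcal/mol for the way back. Just one of the two paths over the top was followed.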